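`[Rh+2:7]<-1<-2<-3<-4(<-[c]5([c]1([c]2(C)[c]3(C)[c-]45C)C)C)(<-[n:2]1c(c2cc(Cl)ccc2nc1-c1ccc(c[cH:4]1)C)SCC[OH:5])[O:1]C(C(C)(C)C)=[O:6]>>[Rh+2:7]<-1<-2<-3<-45(<-[O:1]=C(C(C)(C)C)[OH:6])(<-[n:2]6c(nc7ccc(cc7c6SCC[OH:5])Cl)-c6[c:4]5cc(C)cc6)<-[c]5(C)[c-]1(C)[c]4([c]3(C)[c]52C)C`
An arrow shows a ligand atom that lends electrons to the metal, and neighbouring carbons with arrows are held side-on as one unit. From the hydroxyl hydrogen H5, the thioether arm leads through sulfur to the carbon beside N2 of a quinazoline ring, whose fused benzene ring bears a chlorine. The carbon on the other side of N2 carries a methyl-bearing aryl ring, and the ortho carbon C4 of that ring holds H4. N2 lends its electrons to Rh7. The ligands of Rh7 at the start include pentamethylcyclopentadienyl and pivalate, and at the start C4 is within reach of Rh7, a contact that is not drawn. By the drawing, Rh7-C4 and H4-O6 form, and C4-H4 breaks. As drawn, the step is a metalation of an aromatic carbon by rhodium, with the proton passed to a bound carboxylate. The system holds one positive charge overall, and the counterion was left out. Both geometries and energies are those of OrbMol v2 (a neural network potential). The start is the form with one carboxylate arm free, and the cost of reaching it from the chelate is not counted.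

The forecast, which saw the kind of step, the drawing and a short note on the start, and no number, reasoned that the start was already organised: N2 held the aryl group beside the metal and O6 of the pivalate lay within reach of H4, so much of the cost had been paid before the counted minimum and the barrier ought to be modest. It judged that the cationic charge still polarised the contact with C4, though the electron-rich ring made Rh7 less acidic, and that the tert-butyl group made O6 a good base. It pictured one concerted saddle point and treated the chloro group, the aryl methyl group and the thioether arm as spectators. There it placed the metal-carbon bond as nearly formed and the proton about midway to O6. In the product a strong metal-aryl bond and a bound acid offset the lost metal-oxygen bond, and it judged the step slightly downhill.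

At the finish, the aryl ring, the quinazoline carbon and N2 complete a ring on Rh7, and pivalic acid stays on the metal through O1. OrbMol v2 aims to copy ωB97M-V/def2-TZVPD, and a small network trained at that level on similar steps corrected its electronic energies. The electronic energies hold no zero-point energy, and a hydrogen moves in this step. Energies are gas-phase electronic energy, counted from the first minimum. The computation returns a climb of 10.2 kcal/mol to the saddle point. One starting conformer stands behind the barrier. The forecast of 11.0 kcal/mol for the barrier was 0.8 kcal/mol too high. The second minimum sits 5.5 kcal/mol below the first, which gives 15.7 kcal/mol for the reverse step. The guess of -2.0 kcal/mol for end minus start was 3.5 kcal/mol too high. At the outset Rh7-C4 is 2.54 Å, at the top 2.19 Å, at the finish 2.02 Å. The forecast of 2.15 Å for Rh7-C4 in the transition state was 0.04 Å too short. C4-H4 runs from 1.08 Å at the outset to 1.34 Å at the top, and H4-O6 is 1.31 Å at the top and 0.98 Å at the finish. The guess for C4-H4 at the saddle point, 1.36 Å, ended up 0.02 Å too long. The angle C4-H4-O6 is 168° at the top, and Rh7-O1 is 2.08 Å at the outset, 2.13 Å at the top and 2.18 Å at the finish. The angle N2-Rh7-C4 is 77° at the top and 79° at the finish. The contact H5···O6 is 1.8 Å at the outset, 2.2 Å at the top and 2.5 Å at the finish.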